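The question is which bonds change in the step `Clc1ccccc1-c1ccc[n:7][c:3]1[N:6]=[N+:8]=[N-:5]>>Clc1ccccc1-c1ccc[n:7]2[n:5][n:8][n:6][c:3]12`, and what its barrier comes to.

C3, the carbon that carries the azide group through N6, stands in a pyridine ring between the ring nitrogen N7 and a ring carbon bearing a chlorophenyl group, with the chlorine on the phenyl carbon next to the link between the two rings. The azide chain runs from N6 through the central N8, which has a formal positive charge, to the terminal N5, which has a formal negative charge. N7 carries no substituent; its two neighbours are C3 and a ring carbon with one hydrogen. As drawn, from left to right, this step is an azide-tetrazole ring closure.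

The reactant is a single molecule, so both ends of the new bond lie within it. That new bond, N7-N5, joins the far end of the azide chain to the ring nitrogen beside C3, and it is the one bond that forms. No bond breaks as drawn. C3-N6, drawn as a single bond in the reactant, gains double-bond character. N8-N5 is drawn as a double bond of the azide group, and its N5 end is the atom that takes up the new bond. The chlorophenyl group and the chlorine on it are the same on both sides of the arrow.

The product has a new five-membered ring of four nitrogens and one carbon, fused to the pyridine ring. N7 now bears three ring bonds, N5 has N7 and N8 as neighbours, and the formal charges of the azide group are gone.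

Counted from the reactant at its lowest located minimum: electronic energies, gas phase, geometries from B3LYP-D3(BJ)/def2-SVP throughout. 20.4 kcal/mol at B3LYP/def2-SVP, 20.1 kcal/mol at B3LYP-D3(BJ)/def2-SVP: this step's barrier moves by -0.3 kcal/mol between the two. Eight of ten of the 355 steps of its class computed alike show a move between -1.0 kcal/mol and -0.5 kcal/mol, with a median of -0.6 kcal/mol: this step lies over the upper end of that span. Add the class's median to a barrier at B3LYP/def2-SVP: in eight of ten or more of these steps the sum lay within 0.4 kcal/mol of the barrier at B3LYP-D3(BJ)/def2-SVP; on a next step of the class allow for as much. Tried on this step: 19.8 kcal/mol expected, 20.1 kcal/mol found at B3LYP-D3(BJ)/def2-SVP: off by 0.3 kcal/mol, inside the allowance.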